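On seeing the structures, the forecaster thought of a ring opening joined to a shift of oxygen. The reactant `N[O:4][c:2]1[cH:6][c:7]1=O` is a three-membered carbon ring. C7 carries the carbonyl oxygen, C6 a hydrogen, and C2 the aminooxy group through O4. The product `[CH:6]#[C:2][C:7](=O)[O:4]N` is an open chain. Reading one drawing against the other, C7-O4 forms, O4-C2 breaks and C7-C6 breaks. The labelled reaction is `N[O:4][c:2]1[cH:6][c:7]1=O>>N[O:4][C:7](=O)[C:2]#[CH:6]`, and the reacting atoms C7, O4, C2 and C6 make a ring of four atoms at the transition state.

What did the forecaster make of this? The forecaster reasoned that opening the small ring and gaining an alkyne and an ester should place the product well below the reactant. A step so strongly downhill should, it reasoned, have a transition state that is not late. Against that, the forecaster argued that reorganising three bonds while the oxygen pivots would cost something. It thought that the ring bond would be stretched but not severed at the saddle point, and that the new bond to oxygen would be partly made. The forecaster concluded that the barrier should be moderate and that the transition state should lie midway along the path.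

What has to be known to test this? The geometry of the saddle point comes before anything else. At the start the calculation gives C7-C6 at 1.44 Å at the reactant end of the path and O4-C2 at 1.32 Å. At the saddle point it gives 1.92 Å for C7-O4 and 1.72 Å for O4-C2 and 2.55 Å for C7-C6 at the transition state. The new bond ends with C7-O4 at 1.36 Å at the product end of the path.

Distances alone do not say how much bonding remains, so a second measure is needed. Here the charges are IAO charges and the bond orders are of Wiberg's kind, in the IAO basis, at B3LYP-D3(BJ)/def2-SVP. By that measure the calculation finds a bond order of 0.09 for C7-C6 at the transition state, beside a bond order of 0.33 for C7-O4 and a bond order of 0.47 for O4-C2. How far has each bond gone? In the calculation C7-C6 stands at 94% of its change in bond order, while C7-O4 stands at 27% of its change in bond order. For the bond from oxygen to the ring, O4-C2 stands at 60% of its change in bond order. And the average? On average the three forming and breaking bonds stand at 60% of their change in bond order.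

Which bond moves when? As for the sequence, along the path C7-C6 changes before C7-O4, and along the path O4-C2 lags behind C7-C6. As for the shape of the path, the path runs in two stages through a single transition state, with no minimum between them.

Where does the charge go meanwhile? On the carbonyl carbon the calculation passes from a charge of 0.36 e on C7 at the reactant end of the path to a charge of 0.54 e on C7 at the transition state. On the migrating oxygen it passes from a charge of -0.22 e on O4 at the reactant end of the path to a charge of -0.36 e on O4 at the transition state.

Only now does the question of height arise, and it needs a convention. In what comes next, energies are given in electronic energy at M06-2X/def2-TZVP//B3LYP-D3(BJ)/def2-SVP in the gas phase, unless something else is named, and a barrier is counted from the minimum at the reactant end of the path. The calculation gives a reaction energy of -13.0 kcal/mol in electronic energy between the minima at the two ends of the path at M06-2X/def2-TZVP//B3LYP-D3(BJ)/def2-SVP in the gas phase. How high is the saddle point, and how much depends on the method? The calculation shows that on this one geometry the barrier in electronic energy above the minimum at the reactant end of the path in the gas phase comes to 50.7 kcal/mol at B3LYP-D3(BJ)/def2-SVP, 52.1 kcal/mol at ωB97M-V/def2-TZVP and 58.0 kcal/mol at M06-2X/def2-TZVP.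

That leaves the four items, one by one. On the new bond to oxygen: the blind forecast of 1.90 Å for C7-O4 at the transition state came out 0.02 Å too short, which counts as a hit. On the ring bond: the forecast of 1.78 Å for C7-C6 came out 0.77 Å too short. On the place of the saddle point: the blind forecast that the transition state would be central does not hold: the saddle point is late. On the height: the blind forecast of 30.0 kcal/mol for the barrier in electronic energy above the minimum at the reactant end of the path at M06-2X/def2-TZVP//B3LYP-D3(BJ)/def2-SVP in the gas phase came out 28.0 kcal/mol too low.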